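The phenoxy member: `C[C:7](=O)[O:5]/[CH:3]=[C:1](/Oc1ccccc1)[C:6](C)=[O:2]>>C[C:7](=O)[O:2]/[C:6](C)=[C:1](/Oc1ccccc1)[CH:3]=[O:5]`

The trimethylsiloxy member: `C[Si](C)(C)O/[C:1](=[CH:3]/[O:5][C:7](C)=O)[C:6](C)=[O:2]>>C[Si](C)(C)O/[C:1]([CH:3]=[O:5])=[C:6](\C)[O:2][C:7](C)=O`

Read from left to right, both reactions drawn here are of one class: each is a 1,5-shift of an acyl group between the two oxygens of an enol ester of a 1,3-dicarbonyl compound.

What stays the same in both reactions is the reacting skeleton. An acetyl group, with C7 as its carbonyl carbon, sits on O5. O5 is bonded to C3, which carries one hydrogen, and C3 is double-bonded to C1. C1 is bonded to C6, the carbonyl carbon of a methyl ketone, and O2 is the oxygen of that ketone. Each reactant is therefore an enol acetate with a ketone on its other alkene carbon.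

The bond changes are shared too. O2-C7 forms and O5-C7 breaks. C3-O5 rises to a double bond, O2-C6 drops to a single bond, C6-C1 rises to a double bond, and C1-C3 drops to a single bond.

Note for later: the one group that differs sits on C1. The phenoxy member has a phenyl ring bonded through oxygen there, and the trimethylsiloxy member has a trimethylsilyl group bonded through oxygen. C1 belongs to neither the bond that forms nor the bond that breaks. It is the central atom of the five-atom chain running from O5 through C3, C1 and C6 to O2, and it is bonded directly to both C3 and C6.

Each product has an aldehyde at C3, with O5 as its carbonyl oxygen. O2 now carries the acetyl group, C6 keeps its methyl group, and the varied group is still on C1.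

Both kinds of energy are computed on one set of geometries, optimised at B3LYP-D3(BJ)/def2-SVP, with the harmonic frequencies from there; two barriers that lie 1.0 kcal/mol or less apart count as too close to call; the barriers are given at B3LYP-D3(BJ)/def2-SVP, in the gas phase, all of them; for either member a barrier is the height above the reactant at its lowest located minimum; a zero-point-corrected energy holds the electronic energy and the zero-point energy of the harmonic vibrations.

The phenoxy member comes to a barrier of 14.6 kcal/mol in electronic energy, the trimethylsiloxy member to one of 18.6 kcal/mol; the gap is 4.0 kcal/mol, and the lower barrier is the phenoxy member's.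

The phenoxy member's barrier stands at 14.0 kcal/mol and the trimethylsiloxy member's at 18.0 kcal/mol in the zero-point-corrected energy: the phenoxy member has the lower barrier, by 4.0 kcal/mol.

The phenoxy member's barrier moves by -0.6 kcal/mol from electronic energy to the zero-point-corrected energy, the trimethylsiloxy member's by -0.6 kcal/mol; the gap, the trimethylsiloxy member's barrier less the phenoxy member's, stays at +4.0 kcal/mol: unchanged to the tenth.

Over 311 counted pairs, made of 235 reactions of this class, 0.6 kcal/mol is the median size of a barrier's move and 0.2 kcal/mol that of a gap's; eight of ten gaps move by 0.3 kcal/mol or less; counted over the 175 pairs whose gap is called in electronic energy: the same order in the zero-point-corrected energy in 168, the other order in none, too close to call in 7; the count takes in this pair too.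

Turning to a further pair of the class, the gap in the zero-point-corrected energy is estimated as the gap in electronic energy, plus or minus 0.3 kcal/mol in eight cases of ten; a single barrier is another matter: its median move, 0.6 kcal/mol, is at least twice the gap's, 0.2 kcal/mol; how true the harmonic treatment is lies outside these numbers.

Worked on this pair: a move of 0.0 kcal/mol, within the allowance of 0.3 kcal/mol; the order of the two holds, with the phenoxy member the lower in electronic energy as in the zero-point-corrected energy.

How often such an estimate holds was counted on some computed cases of the class; for further cases it may hold less often.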